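`[CH2:3]=[NH+:1][CH2-:7].C/[CH:9]=[CH:5]\C1OCCO1`

Two bonds have to be made in this step, C3-C9 and C7-C5, and both join carbon to carbon. No bond is drawn as breaking outright, but the drawn double bonds change: C3-N1 drops to a single bond, and C9-C5 drops to a single bond. The reaction as drawn is `[CH2:3]=[NH+:1][CH2-:7].C/[CH:9]=[CH:5]\C1OCCO1>>C[C@H:9]1[CH2:3][NH:1][CH2:7][C@H:5]1C1OCCO1`. As drawn, from left to right, this step is a 1,3-dipolar cycloaddition of an azomethine ylide to an alkene.

One reactant, `[CH2:3]=[NH+:1][CH2-:7]`, is a chain of three heavy atoms. N1 stands in the middle and bears one hydrogen and a formal positive charge. It is doubly bonded to C3 and singly bonded to C7, and C7 bears a formal negative charge. C3 and C7 are both methylene ends. The other reactant, `C/[CH:9]=[CH:5]\C1OCCO1`, carries its double bond between C9 and C5. C9 bears a methyl group, and C5 bears a five-membered ring with two oxygen atoms. That ring appears unchanged in the product, `C[C@H:9]1[CH2:3][NH:1][CH2:7][C@H:5]1C1OCCO1`, which holds a new ring of five atoms: N1, C3, C9, C5 and C7, in that order around it. Neither N1 nor C7 bears a formal charge there. The path computed for this pair is endo, with methyl as the reference group, and the reacting atoms at the transition state form a ring of five atoms.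

The open matters are where the transition state lies on the way from one end to the other, how high it stands, and how the two new bonds relate to each other in time.

For all that follows, the level is B3LYP-D3(BJ)/def2-SVP in the gas phase, the energies are given in electronic energy and a barrier is counted from the complex of the two partners, unless something else is named. In the same way, charges are IAO charges and bond orders are Wiberg bond orders in the IAO basis.

The atoms to watch are the two pairs that have to meet, C3 with C9 and C7 with C5. 26% into the stretch of the path in which the bonds change, the electronic energy at B3LYP-D3(BJ)/def2-SVP in the gas phase stands at 6.7 kcal/mol above the complex of the two partners; C3-C9 is 2.69 Å long (bond order 0.13), C7-C5 is 2.66 Å long (0.12).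

Where does the transition state lie? 38% of the stretch of the path in which the bonds change lies before the transition state. Judged by how far the bond changes have come at the transition state, 23% on average (under 40% early, over 60% late), the transition state is early; the per cent of the stretch says where it lies on the way, which is another measure.

How high is the transition state? For this saddle point the calculation gives a barrier of 7.4 kcal/mol above the complex of the two partners, in electronic energy at B3LYP-D3(BJ)/def2-SVP in the gas phase. Right beside it stands a barrier of 7.6 kcal/mol above the complex of the two partners, in electronic energy at ωB97M-V/def2-TZVP//B3LYP-D3(BJ)/def2-SVP in the gas phase.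

Do C3-C9 and C7-C5 change together or one after the other? Along the path C3-C9 and C7-C5 change together. Taken bond by bond, C3-C9 has made half of its change by 57% of the stretch of the path in which the bonds change, and C7-C5 has made half of its change by 58% of that stretch. At the saddle point itself, C3-C9 and C7-C5 are about equally far along at the transition state. The path has a single stage.

The same two pairs of carbon atoms, C3 with C9 and C7 with C5, are then the place to look. 97% into the stretch of the path in which the bonds change, the electronic energy at B3LYP-D3(BJ)/def2-SVP in the gas phase stands at 45.0 kcal/mol below the complex of the two partners; C3-C9 is 1.74 Å long (bond order 0.91), C7-C5 is 1.72 Å long (0.91). The path goes on beyond the point at 97% of that stretch: the energy there is still 12.0 kcal/mol above the minimum at the product end of the path. The whole step carries a reaction energy of -57.0 kcal/mol between the minima at the two ends of the path, in electronic energy at B3LYP-D3(BJ)/def2-SVP in the gas phase. For steps of this kind the more reliable ωB97M-V/def2-TZVP puts the reaction energy about 9 kcal/mol lower than B3LYP-D3(BJ)/def2-SVP does, which would make it about -66 kcal/mol for this step.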